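I look at the drawing: `FC(F)(F)/[CH:3]=[CH:9]/[CH:2]=[CH2:5].Fc1cc(F)cc(C[CH:1]=[O:8])c1>>Fc1cc(F)cc(C[C@H:1]2[CH2:5][CH:2]=[CH:9][C@@H:3](C(F)(F)F)[O:8]2)c1`. The diene `[CH2:5]=[CH:2]/[CH:9]=[CH:3]/C(F)(F)F` has four carbons in a row: C3, C9, C2, C5. C3 carries a trifluoromethyl group and one hydrogen. C5 is a bare methylene end. The aldehyde `[O:8]=[CH:1]Cc1cc(F)cc(F)c1` brings C1 and O8, and C1 carries a difluorobenzyl arm.

Two bonds form: C5-C1 and C3-O8. In the product `Fc1cc(F)cc(C[C@H:1]2[CH2:5][CH:2]=[CH:9][C@@H:3](C(F)(F)F)[O:8]2)c1` a ring of six atoms stands closed, with O8 between C1 and C3. C2-C9 rises to a double bond. C5-C2 and C9-C3 each drop to a single bond, and so does C1-O8.

Now the second member. Its diene is `[CH2:5]=[CH:2]/[CH:9]=[CH:3]/C`, and its aldehyde is the same. A methyl group stands on C3 in place of the trifluoromethyl group. Nothing else differs. The group I am changing sits directly on an atom that gains a bond.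

What would one expect from the structures alone? The forecaster reasoned that the diene would give electron density and the carbonyl would receive it. It expected a methyl group on C3 to raise the donating orbital of the diene. It also expected methyl to stabilise positive character at C3. The forecaster argued that a trifluoromethyl group would do the opposite on every count. The methyl member should have the lower barrier. The forecaster judged that the two barriers would stand clearly apart.

Here the level is ωB97M-V/def2-TZVP//B3LYP-D3(BJ)/def2-SVP in the gas phase, energies are told in electronic energy and a barrier is measured from the separated molecules, save where something else is named. The blind forecast that the methyl member would have the lower barrier holds: the barrier in electronic energy above the separated molecules at ωB97M-V/def2-TZVP//B3LYP-D3(BJ)/def2-SVP in the gas phase for the methyl member, 19.7 kcal/mol, is lower than that for the trifluoromethyl member, 24.7 kcal/mol. As for the size of the gap, the blind forecast of 4.0 kcal/mol for the gap by which the methyl member would lie below the other, both barriers taken in electronic energy above the separated molecules at ωB97M-V/def2-TZVP//B3LYP-D3(BJ)/def2-SVP in the gas phase, came out 1.0 kcal/mol too small, which counts as a hit. For the pair, the barrier in electronic energy above the separated molecules at ωB97M-V/def2-TZVP//B3LYP-D3(BJ)/def2-SVP in the gas phase of the trifluoromethyl member lies 5.0 kcal/mol above that of the methyl member.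

Now I open up each transition state. In both members the reacting atoms form a ring of six atoms, endo. The charges are IAO charges and the bond orders are of Wiberg's kind, in the IAO basis, at B3LYP-D3(BJ)/def2-SVP.

I begin where the change was made. The group stands on C3. The charge on C3 at the transition state of the trifluoromethyl member, -0.05 e, is more negative than that at the transition state of the methyl member, 0.03 e. O8 is the atom that closes onto C3. The charge on O8 at the transition state of the trifluoromethyl member, -0.45 e, is more positive than that at the transition state of the methyl member, -0.49 e.

Then I cross to the other end of the ring, to C5 and C1. I also ask how far the two forming bonds have come. The two members are about the same in the mean share of their change in bond order that the two forming bonds have made, the charge on C5 and the charge on C1, all at the transition state.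

How evenly do the two bonds change? The synchronicity at the transition state of the methyl member, 0.75, is smaller than that at the transition state of the trifluoromethyl member, 0.81. I note one member's own sequence. At the transition state of the methyl member, C5-C1 is further along than C3-O8.

Where on the path do these saddle points stand? The transition state is central in both members.

Now I go to where the step ends. The trifluoromethyl member comes to a reaction energy of -29.5 kcal/mol in electronic energy between the separate, relaxed molecules of the two sides at ωB97M-V/def2-TZVP//B3LYP-D3(BJ)/def2-SVP in the gas phase for the trifluoromethyl member. The methyl member comes to a reaction energy of -30.5 kcal/mol in electronic energy between the separate, relaxed molecules of the two sides at ωB97M-V/def2-TZVP//B3LYP-D3(BJ)/def2-SVP in the gas phase for the methyl member.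

I close on the barriers once again: the barrier in electronic energy above the separated molecules at B3LYP-D3(BJ)/def2-SVP in the gas phase for the methyl member, 13.1 kcal/mol, is lower than that for the trifluoromethyl member, 17.7 kcal/mol.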